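Student: How does the cyano group on this epoxide turn itself round into an isocyano group, and how high is the climb?

Tutor: Let us begin with what the drawings show. The reactant is `C[C@@]1(C#N)CO1`, with labels `C[C@@:5]1([C:2]#[N:6])CO1`. C5 is a ring atom of a three-membered ring that also holds an oxygen and a methylene group. Besides its two ring bonds, C5 carries a methyl group and the cyano group, whose carbon is C2 and whose nitrogen is N6. In the product `[C-:2]#[N+:6][C@:5]1(C)CO1` the same two atoms are still joined by a triple bond, but now N6 sits on C5 and bears a formal positive charge, while C2 is the free end with a formal negative charge. So two bonds change: C5-C2 breaks and C5-N6 forms. At the transition state C5, C2 and N6 make a ring of three atoms.

What would one expect from the structures alone? The forecaster pictured the cyano group swivelling on C5 through one side-on arrangement, so the path should run in a single stage. The forecaster reasoned that the isocyano isomer is the less stable one, so the transition state should look like the product and lie late. It reasoned that the two changes are coupled by the pivoting motion, and it expected C5-C2 to stretch before C5-N6 closes to its final length. The forecaster thought that the methyl group and the ring oxygen would support positive character on C5 as the cyano group partly detaches, and it expected this to bring the barrier down from that of a plain alkyl centre.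

Now we walk along the path, and two conventions are needed. On the energies, what follows is electronic energy at B3LYP-D3(BJ)/def2-SVP in the gas phase wherever nothing else is named, with each barrier counted from the minimum at the reactant end of the path. On the bonding, the charges are IAO charges and the bond orders are of Wiberg's kind, in the IAO basis.

Look at the start of the stretch and ask where N6 stands relative to C5: at 4% of the stretch of the path in which the bonds change the electronic energy at B3LYP-D3(BJ)/def2-SVP in the gas phase is 36.2 kcal/mol above the minimum at the reactant end of the path, with C5-N6 at 2.25 Å (bond order 0.05), C5-C2 at 1.54 Å (0.92).

Next, look at the top of the path, where C5 is held by both ends of the migrating group: at 45% of that stretch the energy is 58.9 kcal/mol, with C5-N6 at 1.85 Å (bond order 0.40), C5-C2 at 1.81 Å (0.49). As for its place, the transition state lies at 45% of the stretch of the path in which the bonds change. On that question, the blind forecast that the transition state would be late does not hold: judged by how far the bond changes have come, the transition state is central.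

Do the two bonds change one after the other? For the bond that breaks, the calculation gives that C5-C2 reaches half of its change at 43% of the stretch of the path in which the bonds change. For the bond that forms, C5-N6 reaches half of its change at 54% of that stretch. On the sequence, the blind forecast that C5-C2 would change before C5-N6 along the path has the numbers leaning in its favour: they put C5-C2 ahead, though not by enough on every measure for a firm call. On the shape of the path, the forecast that the path would run in one stage holds: the path has a single stage.

That leaves the height. The calculation gives a barrier of 58.9 kcal/mol in electronic energy above the minimum at the reactant end of the path at B3LYP-D3(BJ)/def2-SVP in the gas phase. On the same geometries, a second functional gives a barrier of 54.3 kcal/mol in electronic energy above the minimum at the reactant end of the path at ωB97M-V/def2-TZVP//B3LYP-D3(BJ)/def2-SVP in the gas phase. On the height, the blind forecast of 38.0 kcal/mol for the barrier in electronic energy above the minimum at the reactant end of the path at B3LYP-D3(BJ)/def2-SVP in the gas phase came out 20.9 kcal/mol too low.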